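Take the drawing of `[CH2:8]=[CH:3]/[CH:2]=[CH:7]\[CH2:1]COC` from its methylene end. C8 is doubly bonded to C3, C3 is joined to C2, and C2 is doubly bonded to C7. C7 is joined to C1, and C1 holds H1, one other hydrogen and a methoxymethyl group. The oxygen stands two bonds from C1, and nothing on that group appears among the bonds that change.

The whole change is drawn in `COC[CH2:1]/[CH:7]=[CH:2]\[CH:3]=[CH2:8]>>COC/[CH:1]=[CH:7]\[CH:2]=[CH:3]/[CH3:8]`. H1 moves from C1 to C8, and C8 ends as the carbon of a methyl group. The H1-C8 bond forms and the H1-C1 bond breaks. C1-C7 rises to a double bond and C2-C3 rises to a double bond, while C7-C2 drops to a single bond and C3-C8 drops to a single bond. The methoxymethyl group then sits on C1, now a carbon of the new diene.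

The fork lies in the product. The list of changing bonds is the same on both paths. The ZZ-alkenes path ends in `[CH3:8]/[CH:3]=[CH:2]\[CH:7]=[CH:1]/COC`, and the EZ-alkenes path ends in `[CH3:8]/[CH:3]=[CH:2]\[CH:7]=[CH:1]\COC`. Both products have the Z geometry at C2-C3. At C1-C7 the ZZ-alkenes product is Z and the EZ-alkenes product is E.

The forecaster pictured H1 moving through a cyclic array of C1, C7, C2, C3 and C8. The forecaster reasoned that the methoxymethyl group could sit on the outside of that array or on the inside. The forecaster reasoned that the outside placement would give the E geometry at C1-C7 and that the inside placement would give the Z geometry. It reasoned that the inside placement would pay for a close contact with the inward hydrogen on C8, and that the ether oxygen would offer no attraction to make up for it. The forecaster expected that the outside placement would pay none of this. The forecaster expected that the EZ-alkenes path would have the lower barrier. The forecaster judged that the gap would be the amount typical of an alkyl-sized group forced inward.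

Unless something else is named, an energy here is an electronic energy at ωB97M-V/def2-TZVP on geometries from B3LYP-D3(BJ)/def2-SVP in the gas phase, and a barrier is counted from the reactant at its lowest located minimum. The blind forecast that the EZ-alkenes path would have the lower barrier holds: the barrier in electronic energy above the reactant at its lowest located minimum at ωB97M-V/def2-TZVP//B3LYP-D3(BJ)/def2-SVP in the gas phase on the EZ-alkenes path, 37.1 kcal/mol, is lower than that on the ZZ-alkenes path, 39.3 kcal/mol. On the size of the gap, the blind forecast of 4.0 kcal/mol for the gap by which the EZ-alkenes path would lie below the other, both barriers taken in electronic energy above the reactant at its lowest located minimum at ωB97M-V/def2-TZVP//B3LYP-D3(BJ)/def2-SVP in the gas phase, came out 1.8 kcal/mol too large, which counts as a hit.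

Now to the saddle points. Bond orders are Wiberg bond orders in the IAO basis, at B3LYP-D3(BJ)/def2-SVP. How far has H1 travelled at each one? H1-C8 at the ZZ-alkenes transition state, 1.43 Å, and H1-C1, 1.43 Å, are about the same, and at the ZZ-alkenes transition state, H1-C1 and H1-C8 are about equally far along. Turning to the EZ-alkenes path, H1-C8 at the EZ-alkenes transition state, 1.45 Å, and H1-C1, 1.44 Å, are about the same, and H1-C1 and H1-C8 are about equally far along at the EZ-alkenes transition state. The transition state is central in both paths.

With both transition states described, the EZ-alkenes path is favoured over the ZZ-alkenes path, of the paths computed, and the barrier in electronic energy above the reactant at its lowest located minimum at ωB97M-V/def2-TZVP//B3LYP-D3(BJ)/def2-SVP in the gas phase of the EZ-alkenes path lies 2.2 kcal/mol below that of the ZZ-alkenes path. Where the two saddle points are put side by side, the two paths are about the same in the H1-C8 distance, the H1-C1 distance, the mean share of their change in bond order that the two forming and breaking bonds have made and the synchronicity, all at the transition state.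

What of the products? The reaction energy in electronic energy between the separate, relaxed molecules of the two sides at ωB97M-V/def2-TZVP//B3LYP-D3(BJ)/def2-SVP in the gas phase on the ZZ-alkenes path, -1.2 kcal/mol, is higher than that on the EZ-alkenes path, -2.9 kcal/mol. There is also a second pair of barriers: the barrier in electronic energy above the reactant at its lowest located minimum at B3LYP-D3(BJ)/def2-SVP in the gas phase on the ZZ-alkenes path, 35.6 kcal/mol, is higher than that on the EZ-alkenes path, 33.2 kcal/mol.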